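The case is this amino acid, drawn here with its labelled atoms: `O=[C:1](O)[C@H:4]1[CH2:6][CH2:5][CH2:8][C@@H:2]([NH:3]CCC=C(c2ccccc2)c2ccccc2)[CH2:7]1`. Begin at the far end of the side chain, where a pair of phenyl rings share a single alkene carbon. The partner carbon of that alkene carries a hydrogen and a chain of methylene groups, and this chain ends at the secondary amine N3. N3 is bonded to the ring carbon C2. From C2 the path runs through the methylene C7 to C4, which carries the carboxylic acid carbon C1. The ring continues from C4 through C6, C5 and C8 back to C2.

What happens here is a cyclohexane ring leaving its chair. The moving part is the whole ring, with the acid and the amine chain riding on C4 and C2, the ring atoms on either side of C7. A neural network potential named OrbMol v2 gave coordinates and energies. The drawing gives the bonds and the configuration at C2 and C4, and it leaves several matters open. How do C1 and N3 stand in the starting chair? Is that chair the lower of the two? What shape does the ring reach at the end of the step, and how far does its puckering go? What does the passage cost?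

C1 on C4 is axial and N3 on C2 is axial in the starting chair. Whether this chair is the lower of the two was not computed. A chair lies at the start and a twist-boat at the end. The ring's puckering amplitude is 0.56 Å in the chair, 0.58 Å at the transition state and 0.78 Å in the twist-boat.

The potential stands in for ωB97M-V/def2-TZVPD. The energies follow along the same path, and C5, C6 and C8 carry hydrogen alone throughout. Numbers mean gas-phase electronic energy, measured from the starting minimum, if nothing else is said. The ring leaves its chair over a barrier of 10.4 kcal/mol in electronic energy. One starting conformer underlies the barrier. The step ends 4.7 kcal/mol above its start in electronic energy. The twist-boat sits behind 5.7 kcal/mol in electronic energy for the reverse step. The thermal treatment gives 10.4 kcal/mol as the free energy of activation at 298 K (Grimme's treatment of low modes). In free energy at 298 K the end lies at 4.5 kcal/mol against the start. Other ways out of this chair, and the other chair, were not computed.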